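I start with the drawing, `C[C:4]1=[C:2](C=O)[C@@H:8]2[C:5](=O)[O:3][C@H:10]1[CH:1]=[CH:7]2>>O=[C:5]=[O:3].C[c:4]1[cH:10][cH:1][cH:7][cH:8][c:2]1C=O`, and with the groups on the reacting atoms. C4 carries the methyl group. C2 carries the aldehyde group. C2 and C4 share a double bond, and C1 and C7 share the other one. C5 is a carbonyl carbon, bonded to C8 and to the ring oxygen O3. O3 is bonded to C10. So C5 and O3 form a bridge between C8 and C10, and I note those two as the bridgeheads. The carbon ring as drawn has six members. Two bonds break: C8-C5 and C10-O3. I see no bond marked as forming. The bridge leaves as carbon dioxide, `O=C=O`, and the carbon ring becomes the ring of `Cc1ccccc1C=O`. As drawn, from left to right, this step is a retro-Diels-Alder loss of carbon dioxide from the bicyclic adduct of a 2-pyrone and an alkyne.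

What would one expect from these structures? The forecaster reasoned that a zwitterion or a diradical would be poorly stabilised. The forecaster concluded that one concerted stage should carry the whole step. The forecaster thought that C10-O3 should stretch ahead of C8-C5 because that carbon-oxygen bond would be the weaker and more polarised of the two. C8-C5 was expected to lag and to break on the same slope. The forecaster expected a strongly exothermic step to have its transition state near the middle of the path. The forecaster guessed a value for the barrier, and it reasoned that the aldehyde group should activate the system slightly.

Now I turn to the calculation. Unless something else is named, an energy here is an electronic energy at B3LYP-D3(BJ)/def2-SVP in the gas phase, and a barrier is counted from the minimum at the reactant end of the path. Bond orders are Wiberg bond orders in the IAO basis and charges are IAO charges.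

Does the path run in one stage? The blind forecast that the path would run in one stage holds: the path has a single stage.

Where does the transition state lie? The transition state comes at 36% of the stretch of the path in which the bonds change. I keep my eye on C8-C5 and C10-O3 at the saddle point: 36% into the stretch of the path in which the bonds change, the electronic energy at B3LYP-D3(BJ)/def2-SVP in the gas phase stands at 16.3 kcal/mol above the minimum at the reactant end of the path; C8-C5 is 1.75 Å long (bond order 0.64), C10-O3 is 1.94 Å long (0.44). On its position, the blind forecast that the transition state would be central holds: judged by how far the bond changes have come at the transition state, 40% on average (under 40% early, over 60% late), the transition state is central; the per cent of the stretch says where it lies on the way, which is another measure.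

And the sequence of the two bonds? The blind forecast that C10-O3 would change before C8-C5 along the path has the numbers leaning in its favour: they put C10-O3 ahead, though not by enough on every measure for a firm call.

How high is the climb? The calculation gives a barrier of 21.2 kcal/mol in electronic energy above the minimum at the reactant end of the path at ωB97M-V/def2-TZVP//B3LYP-D3(BJ)/def2-SVP in the gas phase. The path itself carries a barrier of 16.3 kcal/mol in electronic energy above the minimum at the reactant end of the path at B3LYP-D3(BJ)/def2-SVP in the gas phase. The blind forecast of 30.0 kcal/mol for the barrier in electronic energy above the minimum at the reactant end of the path at B3LYP-D3(BJ)/def2-SVP in the gas phase came out 13.7 kcal/mol too high.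

Back to C8-C5 and C10-O3, on the other side of the saddle point: 98% into the stretch of the path in which the bonds change, the electronic energy at B3LYP-D3(BJ)/def2-SVP in the gas phase stands at 22.7 kcal/mol below the minimum at the reactant end of the path; C8-C5 is 2.37 Å long (bond order 0.08), C10-O3 is 2.37 Å long (0.02). Still, the point at 98% of that stretch is not the path's end: its energy stands 28.9 kcal/mol above the minimum at the product end of the path. The step has a reaction energy in electronic energy between the minima at the two ends of the path at B3LYP-D3(BJ)/def2-SVP in the gas phase that comes to -51.6 kcal/mol.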